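Student: Which bonds change in `C[C:5]#[N+:8][C-:4](c1cccnc1)[CH:10]=[C:6](C)[CH3:1]>>C/[CH:5]=[N:8]/[C:4](c1cccnc1)=[CH:10]\[C:6](C)=[CH2:1]`, and what sits at each reacting atom?

Tutor: H1-C5 has to be made and H1-C1 has to be broken. The step drawn here, read from left to right, is a [1,6] shift of hydrogen from a methyl group, cis to the dipole on the far carbon of the vinyl group, to the nitrile carbon of a C-vinyl nitrile ylide, giving a 2-azatriene. In the reactant, C1 is the carbon of a methyl group on C6 and holds H1. C6 bears a second methyl group and is double-bonded to C10, which carries one hydrogen. C10 is joined to C4, and C4 bears a pyridine ring and the formal negative charge. N8, bonded to C4, carries the formal positive charge, and C5, bonded to N8, bears a methyl group and no hydrogen. In the product, which carries no formal charges, C5 holds the former H1 and its methyl group, and C1 is a methylene end. C1-C6 rises to a double bond, C6-C10 drops to a single bond, C10-C4 rises to a double bond, and C5-N8 drops from a triple to a double bond. The chain runs C1, C6, C10, C4, N8, C5, and H1 passes from one end of it to the other. Barriers are told in electronic energy, at B3LYP-D3(BJ)/def2-SVP; every barrier is taken from the reactant at its lowest located minimum; nothing was optimised in a solvent model: the gas-phase geometries are kept, and the energy in such a model is computed on them as they are. From the gas phase to a conductor-like polarizable continuum model of toluene this step's barrier goes from 11.0 kcal/mol to 11.6 kcal/mol: the change of medium shifts the barrier by +0.6 kcal/mol. Looking at all 166 counted steps of this class, the same change of medium shifts the barrier by +0.6 kcal/mol in the median, and by +0.4 kcal/mol to +0.8 kcal/mol in eight of ten; this step, itself counted, lies within that span. With a further step of the class in view, the barrier in the conductor-like model of toluene is estimated as the one in the gas phase plus 0.6 kcal/mol, plus or minus 0.2 kcal/mol, the span's greatest distance from the median; the margin is on the shift alone, not on how true the continuum model is. Put to this step, the rule gives 11.0 kcal/mol plus 0.6 kcal/mol, or 11.6 kcal/mol: to the tenth the barrier computed in the conductor-like model of toluene; without the 0.6 kcal/mol of the rule the gap is 0.6 kcal/mol.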